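Begin with the groups around the reacting atoms in `COC(=O)[C:8](/[CH:5]=[N:1]/C1CC1)=[N+:9]=[N-:6]>>COC(=O)[c:8]1[cH:5][n:1](C2CC2)[n:6][n:9]1`. C8 carries the methyl ester group and the diazo group, whose nitrogens are N9 and, at the open end, N6. Its neighbour C5 carries one hydrogen and a double bond to N1, and N1 carries the cyclopropyl group.

Which atoms have to meet? N1 and N6 stand at the two ends of a chain of five atoms: N1, C5, C8, N9, N6. The new bond N1-N6 closes this chain into the five-membered ring of the product, with the ester group on C8 and the cyclopropyl group on N1. C5-C8 rises to a double bond, and N1-C5 and C8-N9 drop to single bonds. As drawn, from left to right, this step is a ring closure of an alpha-diazoimine to a 1,2,3-triazole.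

Where do the energies of this step come from? The saddle point and the minima on both sides were optimised at B3LYP-D3(BJ)/def2-SVP in gas phase. Each further level is a single point on those geometries. Three questions are open: how high is the barrier at the geometry's own level, what is the reaction energy there, and what do the other two levels give for each?

Take the geometry's own level. Unless something else is named, an energy here is an electronic energy at B3LYP-D3(BJ)/def2-SVP in the gas phase, and a barrier is counted from the reactant at its lowest located minimum. For this ring closure, the calculation finds a 7.9 kcal/mol barrier in electronic energy above the reactant at its lowest located minimum at B3LYP-D3(BJ)/def2-SVP in the gas phase. The step as a whole comes out with a -14.5 kcal/mol reaction energy in electronic energy between the separate, relaxed molecules of the two sides at B3LYP-D3(BJ)/def2-SVP in the gas phase.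

What does B3LYP/6-31G(d) make of the same step? The saddle point there stands at a 7.9 kcal/mol barrier in electronic energy above the reactant at its lowest located minimum at B3LYP/6-31G(d)//B3LYP-D3(BJ)/def2-SVP in the gas phase. The two sides of the step are separated by a -14.7 kcal/mol reaction energy in electronic energy between the separate, relaxed molecules of the two sides at B3LYP/6-31G(d)//B3LYP-D3(BJ)/def2-SVP in the gas phase. How large is the shift in the barrier? Going from B3LYP-D3(BJ)/def2-SVP to B3LYP/6-31G(d)//B3LYP-D3(BJ)/def2-SVP, in electronic energy in the gas phase, moves the barrier, counted from the reactant at its lowest located minimum, by 0.0 kcal/mol, which counts as about the same.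

What does M06-2X/6-311+G(d,p) make of the same step? For the closure of the ring, the computed result is a 12.3 kcal/mol barrier in electronic energy above the reactant at its lowest located minimum at M06-2X/6-311+G(d,p)//B3LYP-D3(BJ)/def2-SVP in the gas phase. Between reactant and product, this level has a -17.0 kcal/mol reaction energy in electronic energy between the separate, relaxed molecules of the two sides at M06-2X/6-311+G(d,p)//B3LYP-D3(BJ)/def2-SVP in the gas phase. And the shift in the barrier here? Going from B3LYP-D3(BJ)/def2-SVP to M06-2X/6-311+G(d,p)//B3LYP-D3(BJ)/def2-SVP, in electronic energy in the gas phase, raises the barrier, counted from the reactant at its lowest located minimum, by 4.5 kcal/mol.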